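`CC(=O)c1ccc([C:6]2=[C:7](Cl)[C:1](=[O:3])[C:5](=[O:8])[O:9]2)cc1>>CC(=O)c1ccc([C:6]([C:7](Cl)=[C:1]=[O:3])=[O:9])cc1.[C-:5]#[O+:8]`

`CC(=O)N(C)[C:6]1=[C:7](Cl)[C:1](=[O:3])[C:5](=[O:8])[O:9]1>>CC(=O)N(C)[C:6]([C:7](Cl)=[C:1]=[O:3])=[O:9].[C-:5]#[O+:8]`

Read from left to right, both reactions drawn here are of one class: each is a loss of carbon monoxide from a furan-2,3-dione to an alpha-oxoketene.

What stays the same in the 4-acetylphenyl member and the acetyl(methyl)amino member is the ring and what happens to it. Each reactant holds a five-membered ring of four carbons and one oxygen. Going round it, O9 is bonded to C5, C5 to C1, C1 to C7, C7 to C6, and C6 back to O9. C5 carries the exocyclic oxygen O8, C1 carries the exocyclic oxygen O3, and C7 carries a chlorine that remains on it in the product. Two bonds break, O9-C5 and C5-C1, and no bond forms between the labelled atoms. The ring opens to a chain in which O9-C6 rises to a double bond, C7-C6 drops to a single bond and C1-C7 rises to a double bond, while C5-O8 rises to a triple bond in the departing carbon monoxide. The one group that is changed sits on C6, an atom bonded to O9, which is one end of the breaking O9-C5 bond. In the 4-acetylphenyl member, C6 carries a benzene ring with an acetyl group para to the point of attachment. In the acetyl(methyl)amino member, C6 carries a nitrogen bearing a methyl group and an acetyl group. Each reaction gives two products: the alpha-oxoketene, in which C7, C1 and O3 make up the ketene unit and the varied group remains on C6, and carbon monoxide, made up of C5 and O8.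

The kind of energy and the level stay the same throughout: electronic energy, at B3LYP-D3(BJ)/def2-SVP; the energies in both media rest on the geometries optimised in the gas phase; which barrier is the lower is said only for gaps over 1.0 kcal/mol; both members' barriers are counted from the reactant at its lowest located minimum.

For the 4-acetylphenyl member the barrier in the gas phase is 35.0 kcal/mol, for the acetyl(methyl)amino member it is 28.3 kcal/mol; between the two lies a gap of 6.7 kcal/mol, the acetyl(methyl)amino member being the lower.

The 4-acetylphenyl member comes to a barrier of 36.5 kcal/mol in a conductor-like polarizable continuum model of toluene, the acetyl(methyl)amino member to one of 30.2 kcal/mol; between the two lies a gap of 6.3 kcal/mol, the acetyl(methyl)amino member being the lower.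

The 4-acetylphenyl member's barrier moves by +1.5 kcal/mol from the gas phase to the conductor-like model of toluene, the acetyl(methyl)amino member's by +1.9 kcal/mol; with its sign, as the acetyl(methyl)amino member's barrier less the 4-acetylphenyl member's, the gap reads -6.7 kcal/mol and then -6.3 kcal/mol: a move of 0.4 kcal/mol.

With 345 pairs of 238 reactions of this class counted, the median size of a barrier's move is 1.6 kcal/mol, that of a gap's move 0.2 kcal/mol; 0.5 kcal/mol or less holds for eight of ten gaps; the order that is called in the gas phase, in 196 pairs, stands in the conductor-like model of toluene in 185, is turned round in none and is too close to call in 11; the count holds this pair too.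

When a further pair of the class is taken up, the gap in the conductor-like model of toluene is usually found within 0.5 kcal/mol of the gap in the gas phase; a single barrier is another matter: its median move, 1.6 kcal/mol, is at least twice the gap's, 0.2 kcal/mol; the 0.5 kcal/mol comes from the spread of the gaps' moves and holds nothing of the error of the continuum model.

Worked on this pair: a move of 0.4 kcal/mol, within the 0.5 kcal/mol that eight of ten keep; and the order stands: the lower barrier is the acetyl(methyl)amino member's in the gas phase and in the conductor-like model of toluene.

How often such an estimate holds was counted on some computed cases of the class; for further cases it may hold less often.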